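`C[CH:8]([NH:4][CH:9]1CC1)[CH2:7]O`

The bonds at stake are C7-H9, C9-H9, C8-C7 and C8-N4, in the reaction `C[CH:8]([NH:4][CH:9]1CC1)[CH2:7]O>>C/[CH:8]=[NH+:4]\[C-:9]1CC1.O[CH3:7]`. A carbon-hydrogen bond forms, a carbon-carbon bond breaks, a carbon-hydrogen bond breaks and a carbon-nitrogen single bond becomes a double bond: this step and the other members of its class, steps that start from one molecule, taken from two public data sets and computed anew, share this pattern of bonds. The sorting looks at the changing bonds and at which of them share an atom, at nothing beyond in the molecule; the members hold up to 9 non-hydrogen atoms.

The reactant `C[CH:8]([CH2:7]O)[NH:4][CH:9]1CC1` is a secondary amine: N4 carries one hydrogen and two carbon substituents, C8 and C9. C9 is a member of a three-membered carbon ring and bears H9 as its only hydrogen. C8 bears a methyl group, one hydrogen, N4 and C7. C7 is the carbon of a hydroxymethyl group, with its oxygen and two hydrogens. The reactant has no formal charge. The changing bonds share atoms: H9 stands in C7-H9 and C9-H9, C7 in C7-H9 and C8-C7, and C8 in C8-C7 and C8-N4.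

Two products are drawn. In methanol, `[CH3:7]O`, C7 bears the former H9 in place of C8: the C7-H9 bond forms and C8-C7 breaks. In the other product, `C/[CH:8]=[NH+:4]\[C-:9]1CC1`, C9-H9 breaks and C9, bonded to N4 and to its two ring neighbours, carries a formal negative charge. C8-N4 rises to a double bond, and N4 carries a formal positive charge.

The two barriers are taken from the minimum at the reactant end of the path; one level serves throughout, B3LYP-D3(BJ)/def2-SVP in the gas phase, for geometries and harmonic frequencies too; in this class one molecule passes through the saddle point. Zero-point energy is what a molecule's vibrations keep at absolute zero; a barrier takes in its change from starting point to saddle point. In electronic energy the barrier is 83.5 kcal/mol, with zero-point energy 77.5 kcal/mol: this step's correction comes to -6.0 kcal/mol. Over 38 counted steps of the class: a median correction of -5.7 kcal/mol, -6.3 kcal/mol to -3.9 kcal/mol for four in five; this step's correction lies inside that range. An estimate for a further step of the class: its electronic barrier with 5.7 kcal/mol taken off, give or take 1.8 kcal/mol; at least four counted steps in five bear that out. Here: 77.8 kcal/mol with the median correction, 77.5 kcal/mol by the calculation: 0.3 kcal/mol apart, inside the margin. This step's electronic barrier is better taken from ωB97M-V/def2-TZVP, which on the same geometries gives 92.0 kcal/mol.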